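In `C[c:11]1[n:7][n:5][cH:1][n:6][n:10]1`, C1 carries a hydrogen and C11 a methyl group, and the other four ring atoms are nitrogens. In `CO[C:9]#[C:8]C`, C9 carries a methoxy group and C8 a methyl group. The whole step is drawn as `C[c:11]1[n:7][n:5][cH:1][n:6][n:10]1.CO[C:9]#[C:8]C>>CO[C:9]1=[C:8](C)[C@@H:1]2[N:5]=[N:7][C@@:11]1(C)[N:10]=[N:6]2`. The step drawn here, read from left to right, is a Diels-Alder reaction of an azine with an alkyne. On the right of the drawing, C1-C8 and C11-C9 are new bonds, C8-C9 has dropped from a triple to a double bond, and N7-N5 and N10-N6 are double bonds.

The forecaster reasoned that the four ring nitrogens would pull density out of C1 and C11 and that the methoxy group would push density into the triple bond toward C8. It reasoned that C1 should be the more electrophilic ring carbon, so C1-C8 should change before C11-C9. The forecaster thought donor and acceptor too weak to hold the second bond back until the first was complete, so it expected a path in a single stage. The forecaster argued that a strongly exothermic step should pass an early transition state. The forecaster reasoned that an alkyne should distort less easily than an alkene and that the methyl group on the ring should add slightly to the barrier, while the methoxy group should take from it; it guessed a value from these.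

Now to the calculation. The level is B3LYP-D3(BJ)/def2-SVP in the gas phase, the energies are given in electronic energy and a barrier is counted from the complex of the two partners, unless something else is named. The bond orders are of Wiberg's kind, in the IAO basis.

Where does the transition state lie? The transition state is reached at 37% of the stretch of the path in which the bonds change. For C11-C9 and C1-C8 at that point, at 37% of the stretch of the path in which the bonds change, the electronic energy at B3LYP-D3(BJ)/def2-SVP in the gas phase is 23.0 kcal/mol above the complex of the two partners, with C11-C9 at 2.45 Å (bond order 0.20), C1-C8 at 2.01 Å (0.42). C1-C8 is further along than C11-C9 at the transition state.

How far along is that in terms of bond order? The blind forecast that the transition state would be early holds: at the transition state the two forming bonds stand, on average, at 30% of their change in bond order; under 40% counts as early and over 60% as late, so it is early; the per cent of the stretch measures something else, the place on the way.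

Do the two bonds change together or one after the other? The blind forecast that C1-C8 would change before C11-C9 along the path holds: along the path C1-C8 changes before C11-C9. C1-C8 reaches half of its change at 43% of the stretch of the path in which the bonds change, and C11-C9 reaches half of its change at 64% of that stretch.

How many stages does the path have? The blind forecast that the path would run in one stage holds: the path has a single stage.

How high is the barrier? The calculation gives a barrier of 25.4 kcal/mol at ωB97M-V/def2-TZVP//B3LYP-D3(BJ)/def2-SVP in the gas phase, in electronic energy, above the complex of the two partners. The path's own height is a barrier of 23.0 kcal/mol at B3LYP-D3(BJ)/def2-SVP in the gas phase, in electronic energy, above the complex of the two partners. The blind forecast of 16.0 kcal/mol for the barrier in electronic energy above the complex of the two partners at B3LYP-D3(BJ)/def2-SVP in the gas phase was 7.0 kcal/mol too low.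

Look once more at C11-C9 and C1-C8: at 100% of the stretch of the path in which the bonds change, the electronic energy at B3LYP-D3(BJ)/def2-SVP in the gas phase is 23.0 kcal/mol below the complex of the two partners, with C11-C9 at 1.60 Å (bond order 0.92), C1-C8 at 1.52 Å (0.98). The point at 100% of that stretch is not the path's end: its energy stands 10.3 kcal/mol above the minimum at the product end of the path. The step as a whole has a reaction energy of -33.3 kcal/mol at B3LYP-D3(BJ)/def2-SVP in the gas phase, in electronic energy, between the minima at the two ends of the path.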